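In the reaction `C[C:2](=[O:8])[N-:5][N+:1]#[C:6]c1ccco1>>C[c:2]1[o:8][c:6](-c2ccco2)[n:1][n:5]1`, the carbonyl carbon C2 bears a methyl group and C6 bears a furan ring, attached through the ring carbon next to the furan oxygen.

The step drawn here, read from left to right, is a ring closure of an N-acyl nitrile imine to a 1,3,4-oxadiazole.

The reactant is an open chain in which C2, double-bonded to O8, is joined to N5, which carries a formal negative charge. N5 is bonded to N1, which carries a formal positive charge, and N1 is joined to C6 by a triple bond. The product is a neutral five-membered ring of two carbons, two nitrogens and one oxygen. Its atoms stand in the sequence C2, O8, C6, N1, N5, with N5 bonded back to C2. The new bond is C6-O8, between the carbonyl oxygen and the carbon that carries the furan ring. No bond is drawn as broken. In a drawing of the ring with alternating single and double bonds, C2-O8 drops to a single bond and N5-C2 rises to a double bond. In that drawing, C6-N1 drops to a double bond. The formal charges on N5 and N1 are absent from the product.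

All energies are electronic energies in the gas phase; a reaction energy is the difference between the reactant and the product, each at its lowest located minimum; one set of geometries, optimised at B3LYP-D3(BJ)/def2-SVP, serves both levels.

The reaction energy of this step is -31.2 kcal/mol at B3LYP/def2-SVP, -32.0 kcal/mol at B3LYP-D3(BJ)/def2-SVP, a shift of -0.8 kcal/mol.

Within the class, over 134 counted steps, the shift has a median of -0.9 kcal/mol, eight of ten from -1.0 kcal/mol to -0.5 kcal/mol; among those counted, this step lies inside that span.

With a further step of this class in hand, its reaction energy at B3LYP/def2-SVP less 0.9 kcal/mol stands for the one at B3LYP-D3(BJ)/def2-SVP, with a margin of 0.4 kcal/mol (how far that span reaches from its median); that margin is on the change of level alone.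

Applied to this step, the rule turns -31.2 kcal/mol into -32.1 kcal/mol (less 0.9 kcal/mol), where B3LYP-D3(BJ)/def2-SVP gives -32.0 kcal/mol; the two values lie 0.1 kcal/mol apart, inside the margin. On the same geometries the more reliable ωB97M-V/def2-TZVP gives this step a reaction energy of -41.8 kcal/mol.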